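Which bonds have to be made and broken in `C[C:4](CO)=[CH2:7].Fc1c(F)c(F)c([C:10](=[O:8])[O:3][OH:1])c(F)c1F>>C[C@:4]1(CO)[CH2:7][O:1]1.Fc1c(F)c(F)c([C:10]([OH:8])=[O:3])c(F)c1F`? As drawn, from left to right, this step is an epoxidation of an alkene by a peracid (the Prilezhaev reaction). The alkene partner is an allylic alcohol of four carbons: C4 carries a methyl group and a hydroxymethyl group and is doubly bonded to C7, a methylene end with two hydrogens. The oxidant is built on a benzene ring in which five ring carbons bear fluorine and the sixth bears C10. C10 is doubly bonded to O8 and singly bonded to O3; O3 is joined to O1, and O1 carries H1. Three bonds form: C7-O1, C4-O1 and H1-O8. Two bonds break: O1-O3 and O1-H1. Three further bonds change their order as drawn. C7-C4 drops to a single bond. C10-O8 drops to a single bond. O3-C10 rises to a double bond. O1 leaves the peroxy group and becomes attached to both alkene carbons, whereas H1 passes from O1 to O8. The methyl group, the hydroxymethyl group and the fluorinated ring keep all their bonds as drawn. The new ring of the epoxide has three atoms, C4, C7 and O1. C4 now bears the methyl group, the hydroxymethyl group and two ring bonds, and it is drawn as a stereocentre. The second product is a pentafluorobenzoic acid, in which C10 bears a double bond to O3 and a hydroxyl group made of O8 and the former H1. Geometries from B3LYP-D3(BJ)/def2-SVP; on them electronic energies in the gas phase, barriers from the separated molecules. 8.6 kcal/mol at B3LYP/def2-SVP, 3.8 kcal/mol at B3LYP-D3(BJ)/def2-SVP: this step's barrier moves by -4.8 kcal/mol between the two. The class's own record, 176 steps computed alike: a median move of -4.4 kcal/mol, eight of ten from -5.4 kcal/mol to -3.5 kcal/mol: this step lies inside that span. Add the class's median to a barrier at B3LYP/def2-SVP: in eight of ten or more of these steps the sum lay within 1.0 kcal/mol of the barrier at B3LYP-D3(BJ)/def2-SVP; on a next step of the class allow for as much. This step's own sum, 4.2 kcal/mol, misses its barrier at B3LYP-D3(BJ)/def2-SVP by 0.4 kcal/mol: within the allowance; with nothing added the two barriers lie 4.8 kcal/mol apart; this step is itself among the 176 steps counted.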